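`CC(=O)O[C:1]([CH:2]=[CH2:6])=[CH2:4].O=[N+]([O-])[CH:8]=[CH2:7]`

Let us start at the board with what the drawings give us. We have four dienes, each with one group on its inner carbon C1, and each meets the same partner, an alkene with a nitro group on C8. We write the acetoxy case out with its labels: `CC(=O)O[C:1]([CH:2]=[CH2:6])=[CH2:4].O=[N+]([O-])[CH:8]=[CH2:7]>>CC(=O)O[C:1]1=[CH:2][CH2:6][C@@H:8]([N+](=O)[O-])[CH2:7][CH2:4]1`. On the diene, C1 carries the group that varies and is joined to the methylene end C4 and to C2. C2 in turn is joined to the other methylene end, C6. On the alkene, C8 carries the nitro group and C7 is a plain methylene end.

Two bonds form in every member: C6-C8 and C4-C7. The reacting atoms make a ring of six atoms at the transition state. As drawn, C2-C1 rises to a double bond. C1-C4 drops to a single bond, C6-C2 drops to a single bond and C8-C7 drops to a single bond. In the drawn product the varied group stays on C1, at the ring double bond, and C1 stands opposite C8, which keeps the nitro group.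

What differs, then, sits directly on a reacting atom. The acetoxy member, `[CH2:6]=[CH:2][C:1](=[CH2:4])OC(C)=O`, joins its group to C1 through an oxygen. The cyclopropyl member, `C=CC(=C)C1CC1`, joins it through a ring carbon. The methylsulfonyl member, `C=CC(=C)S(C)(=O)=O`, joins it through sulfur, and the bromo member, `C=CC(=C)Br`, has a single halogen atom there. We can group them a little: the acetoxy and methylsulfonyl groups both hold doubly bonded oxygen, on carbon in one case and on sulfur in the other, while the cyclopropyl group and the bromo group hold none.

What should we make of that before any numbers? From the structures one would expect the diene to supply electron density and the nitro-bearing alkene to accept it. The forecaster reasoned that the ranking would be set by how well the group on C1 feeds density into the diene and eases positive character at C1. It reasoned that the bent ring bonds of the cyclopropyl group would donate strongly and give the lowest barrier. The forecaster expected the acetoxy group to come second because its carbonyl should pull part of the oxygen lone pair away. The forecaster thought that bromine would be close to neutral and land third, since inductive withdrawal and poor overlap should offset its lone pairs. The forecaster judged that the methylsulfonyl group would carry the highest barrier, since a strong withdrawer with no lone pair to give back should lower the donor orbital of the diene.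

Before we write an energy on the board, we fix the convention: energies are given in electronic energy at ωB97M-V/def2-TZVP//B3LYP-D3(BJ)/def2-SVP in the gas phase, unless something else is named, and a barrier is counted from the separated molecules.

Now the barriers themselves. The blind forecast that the barriers would rise in the order the cyclopropyl member, the acetoxy member, the bromo member and the methylsulfonyl member does not hold: in rising order of the barrier in electronic energy above the separated molecules at ωB97M-V/def2-TZVP//B3LYP-D3(BJ)/def2-SVP in the gas phase: the cyclopropyl member, 12.9 kcal/mol, and the acetoxy member, 13.3 kcal/mol, and the methylsulfonyl member, 13.7 kcal/mol, about the same; the bromo member, 15.4 kcal/mol. Across the four dienes the calculation leaves us with a range of 2.5 kcal/mol between the lowest and the highest value of the barrier in electronic energy above the separated molecules at ωB97M-V/def2-TZVP//B3LYP-D3(BJ)/def2-SVP in the gas phase in the series.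

Which other quantity moves from member to member along with the barrier? We take one at a time, and the reaction energy comes up now. In the calculation, in rising order of the reaction energy in electronic energy between the separate, relaxed molecules of the two sides at ωB97M-V/def2-TZVP//B3LYP-D3(BJ)/def2-SVP in the gas phase: the methylsulfonyl member, -54.4 kcal/mol; the acetoxy member, -53.3 kcal/mol; the bromo member, -51.7 kcal/mol, and the cyclopropyl member, -51.7 kcal/mol, about the same.

We turn to the transition state itself, and we need one convention there: bond orders are Wiberg bond orders in the IAO basis and charges are IAO charges, at B3LYP-D3(BJ)/def2-SVP. The transition state is early in all four members.

How far have the new bonds come at that point? On average the two forming bonds stand at 35% of their change in bond order at the transition state of the acetoxy member, and on average the two forming bonds stand at 32% of their change in bond order at the transition state of the cyclopropyl member. Turning to the remaining pair, on average the two forming bonds stand at 33% of their change in bond order at the transition state of the methylsulfonyl member, and on average the two forming bonds stand at 33% of their change in bond order at the transition state of the bromo member.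

Which of the two new bonds has come further? At the transition state of the acetoxy member, C4-C7 is further along than C6-C8, and at the transition state of the cyclopropyl member, C4-C7 is further along than C6-C8. Likewise, at the transition state of the methylsulfonyl member, C4-C7 is further along than C6-C8, and C4-C7 is further along than C6-C8 at the transition state of the bromo member.

Let us put a length on that bond between the two methylene ends. The optimised structures have C4-C7 at 2.06 Å at the transition state of the acetoxy member and C4-C7 at 2.09 Å at the transition state of the cyclopropyl member. The remaining two have C4-C7 at 2.10 Å at the transition state of the methylsulfonyl member and C4-C7 at 2.12 Å at the transition state of the bromo member.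

And how evenly do the bonds change? The calculation assigns a synchronicity of 0.67 at the transition state of the acetoxy member and a synchronicity of 0.64 at the transition state of the cyclopropyl member. Beside these we write a synchronicity of 0.72 at the transition state of the methylsulfonyl member and a synchronicity of 0.72 at the transition state of the bromo member.

We close with the charges on two reacting carbons, C4 and C8. The acetoxy structure carries C4 with a charge of -0.29 e at the transition state of the acetoxy member and C8 with a charge of -0.13 e. The cyclopropyl structure has C4 with a charge of -0.26 e at the transition state of the cyclopropyl member and C8 with a charge of -0.13 e. The methylsulfonyl structure has C4 with a charge of -0.24 e at the transition state of the methylsulfonyl member and C8 with a charge of -0.11 e. The bromo structure has C4 with a charge of -0.26 e at the transition state of the bromo member and C8 with a charge of -0.12 e.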